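The question is how high the barrier of the step `COc1ccc(/[C:8](C)=[S+:6]/[O-:5])cc1.FC(F)(F)[C:4]#[CH:2]>>COc1ccc([C@:8]2(C)[S:6][O:5][C:4](C(F)(F)F)=[CH:2]2)cc1` lies and what its transition state looks like.

The forecaster could see the structures, the bonds that change, the level and the medium; it could see no number of the calculation. The step drawn here, read from left to right, is a 1,3-dipolar cycloaddition of a sulfine (a thiocarbonyl oxide) to an alkyne. Partner A is `COc1ccc(/[C:8](C)=[S+:6]/[O-:5])cc1`, which bears O5, S6 and C8, and partner B is `[CH:2]#[C:4]C(F)(F)F`, which bears C2 and C4. In partner A, C8 carries a methyl group and the methoxyphenyl ring, and S6 stands between C8 and O5. In partner B, C4 carries the trifluoromethyl group and C2 carries a hydrogen. Two bonds form, C8-C2 and O5-C4, and they close a five-membered ring that also holds S6. C8-S6 drops to a single bond, and C2-C4 is drawn triple in partner B and double in the product.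

The forecaster reasoned that the methyl and anisyl groups would push electron density onto C8. It expected C8 to be the nucleophilic end of partner A and O5 the more electrophilic end, which is probably mistaken, since the nucleophilic end of a sulfine is normally the oxygen. The forecaster argued that the trifluoromethyl group on C4 would make C2 the carbon most eager to accept electrons. On the forecaster's picture of partner A, C8 and C2 should be the best matched pair. The forecaster expected C8-C2 to be noticeably the shorter bond at the transition state and O5-C4 to stay long. For the height of the barrier, the forecaster judged that a sulfine would be only moderately reactive and that an alkyne would be a stiff partner. It thought that the trifluoromethyl and aryl groups would help. The forecaster concluded that the transition state would be central.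

Now to the calculation. For its energies, barriers are counted from the complex of the two partners; unless something else is named they are given in electronic energy, in the gas phase, at ωB97X-D/def2-TZVP//B3LYP-D3(BJ)/def2-SVP. The cost of deforming the partners is the natural start: the electronic distortion energy of partner A at B3LYP-D3(BJ)/def2-SVP in the gas phase, 12.6 kcal/mol, is larger than that of partner B, 10.2 kcal/mol. Against that cost stands an electronic interaction energy of -13.0 kcal/mol between the two distorted partners at the transition state at B3LYP-D3(BJ)/def2-SVP in the gas phase. The saddle point then has a 9.7 kcal/mol barrier in electronic energy above the separated molecules at B3LYP-D3(BJ)/def2-SVP in the gas phase. The step itself has a 24.8 kcal/mol barrier in electronic energy above the complex of the two partners at ωB97X-D/def2-TZVP//B3LYP-D3(BJ)/def2-SVP in the gas phase. The blind forecast of 20.0 kcal/mol for the barrier in electronic energy above the complex of the two partners at ωB97X-D/def2-TZVP//B3LYP-D3(BJ)/def2-SVP in the gas phase lies 4.8 kcal/mol under the calculated value. The path as a whole has a reaction energy in electronic energy between the minima at the two ends of the path at ωB97X-D/def2-TZVP//B3LYP-D3(BJ)/def2-SVP in the gas phase that comes to -45.9 kcal/mol.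

Along the path the bonds change in one stage. The geometry comes next, and the calculation locates the saddle point with a C8-C2 distance of 2.26 Å at the transition state. The forecast of 2.15 Å for C8-C2 is 0.11 Å shorter than the calculated value and counts as a hit. At the other new bond, the optimised structure has an O5-C4 distance of 2.07 Å. The forecast of 2.50 Å for O5-C4 is 0.43 Å longer than the calculated value. The guess that C8-C2 would be the shorter bond at the transition state does not hold. The closed ring has a C8-C2 distance of 1.52 Å at the product end of the path and an O5-C4 distance of 1.35 Å.

Among the frontier orbitals, partner A offers the HOMO of partner A at -5.7 eV at B3LYP-D3(BJ)/def2-SVP and partner B offers the LUMO of partner B at -0.3 eV at B3LYP-D3(BJ)/def2-SVP. The gap from the HOMO of partner A to the LUMO of partner B at B3LYP-D3(BJ)/def2-SVP, 5.4 eV, is smaller than the gap from the HOMO of partner B to the LUMO of partner A at B3LYP-D3(BJ)/def2-SVP, 6.7 eV.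

What remains is the electronic structure of the saddle point, and here charges are IAO charges and bond orders are Wiberg bond orders in the IAO basis, at B3LYP-D3(BJ)/def2-SVP. The carbon terminus of partner A sets -0.19 e on C8 at the reactant end of the path beside -0.09 e on C8 at the transition state. Its oxygen terminus sets -0.79 e on O5 at the reactant end of the path beside -0.68 e on O5 at the transition state. For the two new bonds, the bond order of C8-C2 at the transition state, 0.31, and that of O5-C4, 0.31, are about the same. The other three changing bonds stand at a bond order of 1.25 for C8-S6 at the transition state, a bond order of 2.48 for C2-C4 and a bond order of 1.13 for S6-O5, which is drawn single on both sides and changes only in its computed order. How far have the new bonds come? C8-C2 has covered 31% of the way to its product bond order, and O5-C4 has covered 29% of the way to its product bond order. The two forming bonds have made 30% of their change in bond order on average. The blind forecast that the transition state would be central does not hold: the saddle point is early.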